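Which bonds have to be made and broken in `CN(C)C(=O)[CH2:3][C:4](C)(C)[N+:7](=[O:5])[O-:2]>>CN(C)C(=O)[CH:3]=[C:4](C)C.[N:7](=[O:5])[OH:2]`?

The step drawn here, read from left to right, is a five-centre loss of nitrous acid from a nitroalkane.

H3-O2 forms. H3-C3 and C4-N7 break. C3-C4 rises to a double bond.

What does the left side hold? It holds one molecule, an amide with a nitro group on its carbon chain. C3 is the methylene carbon next to the carbonyl carbon of the dimethylamide group, and H3 is one of its two hydrogens. C4 is a quaternary carbon: it carries two methyl groups and, through C4-N7, the nitro group.

Which atoms of the nitro group take part? N7 is the nitrogen, drawn with a formal positive charge. Of its two oxygens, O5 is drawn doubly bonded to N7, and O2 is drawn singly bonded with a formal negative charge. The hydrogen H3 ends up on O2, the oxygen that bears the negative charge on the left side.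

What does the right side hold? It holds two molecules. `[O:5]=[N:7][OH:2]` is the nitrous acid, neutral at N7 and O2. `C[C:4](C)=[CH:3]C(=O)N(C)C` is the unsaturated amide, in which C3 bears one hydrogen and the two methyl groups stand on the alkene carbon C4.

For both reaction energies the reactant side's energy is taken off the product side's: a difference between the separate, relaxed molecules of the two sides; the class is one in which one molecule becomes two; the level is B3LYP-D3(BJ)/def2-SVP in the gas phase, for geometries and harmonic frequencies too.

This step's reaction energy is 25.7 kcal/mol in electronic energy and 21.6 kcal/mol with zero-point energy: a correction of -4.1 kcal/mol.

Zero-point energy is what vibrations hold even at absolute zero, and the correction is its change from the reactant side to the product side; where one molecule splits, some of its vibrations turn into translation and rotation of the two parts, which takes from the product side's zero-point energy.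

For the 8,900 computed steps of whatever class in which one molecule becomes two, the largest with 27 non-hydrogen atoms, the corrections have -3.7 kcal/mol as their median, and four in five of them lie from -5.0 kcal/mol to -2.4 kcal/mol; for any such step of a class not counted here the rule by the count of molecules says: take 3.7 kcal/mol off its electronic reaction energy; margin 1.3 kcal/mol.

-4.4 kcal/mol is the median correction of 94 counted steps of this one class; four in five of them lie from -4.7 kcal/mol to -3.8 kcal/mol; the step told here stands inside that range.

The class's rule gives a further step's reaction energy with zero-point energy as its electronic reaction energy less 4.4 kcal/mol, and its margin is 0.6 kcal/mol, and at least four in five of the counted corrections lie that near the median; a margin here is on the correction alone, not on the reaction energy's own accuracy.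

On this step, by the count of molecules alone, 25.7 kcal/mol less 3.7 kcal/mol gives 22.0 kcal/mol, which lies 0.4 kcal/mol from the computed 21.6 kcal/mol: inside the count's margin of 1.3 kcal/mol.

With the class known, 25.7 kcal/mol less 4.4 kcal/mol comes to 21.3 kcal/mol, which leaves 0.3 kcal/mol to the computed 21.6 kcal/mol, inside the class's margin of 0.6 kcal/mol; of the two the class's rule lands nearer.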